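`Cl[C:4]#[N+:1][O-:9].CO/[CH:8]=[CH:7]/C=O`

C4-C7 and O9-C8 are the two bonds to be made in `Cl[C:4]#[N+:1][O-:9].CO/[CH:8]=[CH:7]/C=O>>CO[C@H:8]1[O:9][N:1]=[C:4](Cl)[C@@H:7]1C=O`; the drawing marks no bond as broken.

As drawn, from left to right, this step is a 1,3-dipolar cycloaddition of a nitrile oxide to an alkene.

What are the two molecules on the left? `[O-:9][N+:1]#[C:4]Cl` is a nitrile oxide: chlorine on C4, a triple bond C4-N1, and O9 on N1, with a formal plus charge on N1 and a formal minus charge on O9. `CO/[CH:8]=[CH:7]/C=O` is a propenal with a methoxy group: the double bond C7-C8 carries the formyl group on C7 and the methoxy group on C8, the two trans across it as drawn.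

What stands on the right? `CO[C@H:8]1[O:9][N:1]=[C:4](Cl)[C@@H:7]1C=O` is one neutral molecule, an isoxazoline, with a five-membered ring of O9, N1, C4, C7 and C8.

What becomes of the multiple bonds of the left side? C7-C8 drops to a single bond. C4-N1 is drawn as a double bond on the right, and the formal charges on N1 and O9 are gone.

What do the ring carbons C7 and C8 carry? Each is a stereocentre with one hydrogen, and C8 has two oxygens, O9 and that of the methoxy group.

One set of geometries, optimised at B3LYP-D3(BJ)/def2-SVP, serves both levels; reaction energies are differences between the separate, relaxed molecules of the two sides; the comparison is of electronic energies in the gas phase. The reaction energy of this step is -47.2 kcal/mol at B3LYP-D3(BJ)/def2-SVP, -55.7 kcal/mol at ωB97M-V/def2-TZVP: a shift of -8.5 kcal/mol. For this class (1,539 counted steps), the shift has its median at -7.2 kcal/mol; -9.6 kcal/mol to -5.8 kcal/mol holds eight of ten; this step, one of those counted, lies inside that span. For a further step of this class, the class's rule gives that step's reaction energy at ωB97M-V/def2-TZVP as the one at B3LYP-D3(BJ)/def2-SVP less 7.2 kcal/mol, with a margin of 2.4 kcal/mol (how far that span reaches from its median); that margin is on the change of level alone. This step by the rule: -47.2 kcal/mol less 7.2 kcal/mol comes to -54.4 kcal/mol; the calculation at ωB97M-V/def2-TZVP has -55.7 kcal/mol; the two values lie 1.3 kcal/mol apart, inside the margin.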